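`[CH:7]1([CH2:2][CH2:4][N:8]([CH2:6][CH2:9]1)[C:5](=O)[c:1]1cnc2c(c1N1CCC(CC1)(C)C#N)cc(cc2)F)[S:3](=O)(=O)C`

The part that moves is the six-membered ring C6-C9-C7-C2-C4-N8, a piperidine with N8 bonded to carbonyl carbon C5 and with C7, across the ring from N8, bonded to the methylsulfonyl sulfur S3.

`[CH:7]1([CH2:2][CH2:4][N:8]([CH2:6][CH2:9]1)[C:5](=O)[c:1]1cnc2c(c1N1CCC(CC1)(C)C#N)cc(cc2)F)[S:3](=O)(=O)C`

Outside the ring, C5 joins N8 to the quinoline at C1, and that quinoline bears a fluorine and a second piperidine ring, attached through its nitrogen, whose far carbon carries a methyl and a cyano group. What happens here is a piperidine ring moving out of its chair. S3 on C7 is axial in the starting chair, and the path starts from this chair, which need not be the lower one. A chair lies at the start and a boat-like form at the end. OrbMol v2 (a neural network potential) produced both energies and geometries.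

The forecaster read the ring as an amide-type piperidine, with N8 held flattened by its link to carbonyl C5 and with C7 opposite it, and took a plain six-membered carbon ring as the yardstick for the crossing point and the twist form. It reasoned that the flattened nitrogen already supplied part of the torsional distortion and brought no axial clash from a hydrogen or lone pair, which ought to make both a little cheaper here. It then judged that the starting chair was not the best chair, as the axial methylsulfonyl group on C7 met the axial hydrogens on C4 and C6, and that this strain lifted the reference point. Leaving the chair was thought to relieve the contact, for in a twist form the sulfonyl group could take an isoclinal or pseudo-equatorial position, bringing both the barrier and the end energy down relative to the start. The amide plane was taken to stay intact, with the quinoline on C5 adding only minor strain against the hydrogens of C4 and C6 and with the sulfone and carbonyl dipoles changing little in the gas phase. On these grounds it settled on a barrier somewhat below that of the carbon ring and a twist form still lying above the start.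

The calculation follows the ring across one saddle point between two minima. Barriers count from the starting form, as gas-phase electronic energy, save where noted. The path takes a climb of 6.1 kcal/mol in electronic energy to the saddle point. A single starting conformer underlies the barrier. The thermal treatment gives a barrier of 6.9 kcal/mol in free energy at 298 K, low modes treated after Grimme. The potential imitates ωB97M-V in def2-TZVPD. At the top the ring's puckering amplitude comes to 0.53 Å; it is 0.53 Å in the chair and 0.69 Å in the boat-like form, and the tilt about C5-N8, counted from flat, is about 0° at the top. The second minimum sits 2.0 kcal/mol above the first in electronic energy, and the free energy of the step at 298 K comes to 2.4 kcal/mol. The boat-like form then faces a return barrier of 4.1 kcal/mol in electronic energy. The inverted chair lies beyond this step and was not computed.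

The two forecast figures can now be set beside these results. On the barrier in electronic energy the forecaster offered 9.2 kcal/mol, which is 3.1 kcal/mol too high. For end minus start in electronic energy the forecast stood at 3.5 kcal/mol, 1.5 kcal/mol too high.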